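`C[C@@H:9]1[C:2](C(F)(F)F)=[CH:1][CH2:3][S:5]1(=O)=O`

What happens to C9-S5 and C3-S5, and does any pair of atoms become newly bonded? Read the reaction as drawn: `C[C@@H:9]1[C:2](C(F)(F)F)=[CH:1][CH2:3][S:5]1(=O)=O>>C/[CH:9]=[C:2](/C(F)(F)F)[CH:1]=[CH2:3].O=[S:5]=O`. The step drawn here, read from left to right, is a cheletropic loss of sulfur dioxide from a 3-sulfolene to a diene. On the left you have one molecule, a five-membered ring of four carbons and one sulfur. Sulfur S5 carries two oxygens, each by a double bond, and its two ring neighbours are C9 and C3. C9 bears a methyl group and one hydrogen, and it is a stereocentre as drawn. C3 is a methylene carbon. C2 carries the trifluoromethyl group, C1 bears one hydrogen, and the ring's double bond joins C2 and C1. What do you find on the right? Two separate molecules. One is sulfur dioxide, `O=[S:5]=O`: S5 with its two oxygens and no carbon partner. The other is the open-chain diene `C/[CH:9]=[C:2](/C(F)(F)F)[CH:1]=[CH2:3]`. Going from left to right, C9-S5 breaks and C3-S5 breaks. Which bonds are new? No two atoms that were apart become bonded; the new double bonds join atoms that were already neighbours. C9-C2 rises to a double bond, C1-C3 rises to a double bond, and C2-C1 drops to a single bond. The two levels differ in how the energy is computed, not in the structures: the geometries are those of B3LYP-D3(BJ)/def2-SVP; the comparison is of electronic energies in the gas phase; a reaction energy is the difference between the separate, relaxed molecules of the two sides. At M06-2X/def2-TZVP this step's reaction energy is 16.2 kcal/mol; at ωB97M-V/def2-TZVP it is 17.4 kcal/mol; that is a shift of +1.2 kcal/mol. Over 493 counted steps of this class, the median shift is +0.8 kcal/mol, with eight of ten between +0.4 kcal/mol and +1.5 kcal/mol; among those counted, this step lies inside that span. On a further step of the class, the reaction energy at ωB97M-V/def2-TZVP is estimated as the one at M06-2X/def2-TZVP plus 0.8 kcal/mol; 0.7 kcal/mol is the margin, that span's farthest reach from its median; that margin is on the change of level alone. On this step: 16.2 kcal/mol plus 0.8 kcal/mol gives 17.0 kcal/mol, against 17.4 kcal/mol at ωB97M-V/def2-TZVP, 0.4 kcal/mol away, inside the margin.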